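Look at the two diene partners with me, `[CH2:2]=[CH:9][C:6](=[CH2:1])C` and `[CH2:2]=[CH:9][C:6](=[CH2:1])C(F)(F)F`, each meeting the same dienophile, `[CH2:4]=[CH:7]C(=O)OC`. What do you see around the reacting atoms? C6 carries a methyl group in one member and a trifluoromethyl group in the other, and nothing else is changed. No new bond reaches C6 itself, but it sits right next to C1, one of the two diene ends. The ester group sits on C7, and C7 is the carbon that C1 bonds to. Two bonds form, C2-C4 and C1-C7, and the reacting atoms make a ring of six atoms, in an endo arrangement, with the ester carbonyl group s-cis to the C4-C7 double bond, in both members.

What would you expect from the structures alone? The forecaster reasoned that a methyl group is a weak donor and would ease the cycloaddition. It reasoned that a trifluoromethyl group would pull electron density from the diene, and that this should worsen the match with an electron-poor acrylate. The forecaster expected the size of that group beside C1 to add a further penalty. The forecaster expected the methyl member to have the lower barrier, and it guessed the size of the gap.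

Barriers are counted from the separated molecules; unless something else is named they are given in electronic energy, in the gas phase, at ωB97M-V/def2-TZVP//B3LYP-D3(BJ)/def2-SVP. Turning to the order of the two members, the blind forecast that the methyl member would have the lower barrier does not hold: the barrier in electronic energy above the separated molecules at ωB97M-V/def2-TZVP//B3LYP-D3(BJ)/def2-SVP in the gas phase for the trifluoromethyl member, 14.5 kcal/mol, is lower than that for the methyl member, 17.1 kcal/mol. The blind forecast of 3.0 kcal/mol for the gap by which the methyl member would lie below the other, both barriers taken in electronic energy above the separated molecules at ωB97M-V/def2-TZVP//B3LYP-D3(BJ)/def2-SVP in the gas phase, came out 5.6 kcal/mol too large. So what does the swap on C6 do to the barrier? The barrier in electronic energy above the separated molecules at ωB97M-V/def2-TZVP//B3LYP-D3(BJ)/def2-SVP in the gas phase of the trifluoromethyl member lies 2.6 kcal/mol below that of the methyl member.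

Now the transition states. Bond orders are Wiberg bond orders in the IAO basis, at B3LYP-D3(BJ)/def2-SVP. The group stands next to C1, so look at C1-C7 in each member. In the optimised structures, C1-C7 at the transition state of the methyl member, 2.42 Å, is longer than C2-C4, 2.11 Å. Beside it, C1-C7 at the transition state of the trifluoromethyl member, 2.39 Å, is longer than C2-C4, 2.17 Å. At the transition state of the methyl member, C1-C7 is less advanced than C2-C4.

Next take C2-C4, the bond at the other end of the diene. Across the pair, C2-C4 at the transition state of the methyl member, 2.11 Å, is shorter than that bond at the transition state of the trifluoromethyl member, 2.17 Å. And how evenly do the two bonds share the change? The two members are about the same in the share of its change in bond order that C2-C4 has made and the share of its change in bond order that C1-C7 has made, all at the transition state. How far along the path do the two stand? The transition state is early in both members.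

Where does the step end? The reaction energy in electronic energy between the separate, relaxed molecules of the two sides at ωB97M-V/def2-TZVP//B3LYP-D3(BJ)/def2-SVP in the gas phase for the methyl member, -46.8 kcal/mol, is higher than that for the trifluoromethyl member, -50.5 kcal/mol. Look at the barriers once again: the barrier in electronic energy above the separated molecules at B3LYP-D3(BJ)/def2-SVP in the gas phase for the trifluoromethyl member, 7.1 kcal/mol, is lower than that for the methyl member, 9.6 kcal/mol.

Does the C2-C4 distance at the transition state go along with the barrier here?

In this pair the lower barrier in electronic energy above the separated molecules at ωB97M-V/def2-TZVP//B3LYP-D3(BJ)/def2-SVP in the gas phase goes with the longer C2-C4 distance at the transition state.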